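Hydrogen atoms alone sit on the two carbon ends of the three-atom chain in `[CH:9]#[N+:4][CH2-:8].CC[C:7]1=[CH:2]CCCC1>>CC[C@:7]12CCCC[C@H:2]1[CH:9]=[N:4][CH2:8]2`: one on C9 and two on C8, with N4 between them. In the other partner, `CC[C:7]1=[CH:2]CCCC1`, an ethyl group sits on C7 and one hydrogen on C2, and these two atoms share the double bond of a six-membered carbon ring. The step drawn here, read from left to right, is a 1,3-dipolar cycloaddition of a nitrile ylide to an alkene. In `[CH:9]#[N+:4][CH2-:8]`, N4 carries the positive formal charge and C8 the negative one, and a triple bond joins C9 to N4. Two bonds form, C9-C2 and C8-C7, and C2-C7 drops to a single bond. The triple bond at C9 is drawn as a double bond in `CC[C@:7]12CCCC[C@H:2]1[CH:9]=[N:4][CH2:8]2`, which bears no formal charge. In that product, C7 has four carbon neighbours, while C2 has three carbon neighbours and one hydrogen, and both atoms are drawn as stereocentres. C2, C7, C8, N4 and C9 make up a new five-membered ring, which shares the C2-C7 bond with the six-membered ring. No structure was relaxed in a solvent model: each such model acts on the gas-phase geometries as they are; all barriers rest on electronic energies from B3LYP-D3(BJ)/def2-SVP; each barrier stands above the separated molecules. This step's barrier stands at 10.1 kcal/mol in the gas phase and at 11.5 kcal/mol in a conductor-like polarizable continuum model of toluene: a change of +1.4 kcal/mol. Across the 166 steps counted in this class, this change of medium moves the barrier by +1.0 kcal/mol in the median; +0.5 kcal/mol to +1.5 kcal/mol covers eight of ten steps; this step is one of the counted; it lies within that span. Where a further step of this class comes in, its barrier in the gas phase plus 1.0 kcal/mol stands for the one in the conductor-like model of toluene, plus or minus 0.5 kcal/mol, the span's greatest distance from the median; the margin is as wide as the shift scatters in the class and says nothing of a model's accuracy. For the step at hand, 10.1 kcal/mol plus 1.0 kcal/mol gives 11.1 kcal/mol; computed in the conductor-like model of toluene, the barrier is 11.5 kcal/mol; the gap, 0.4 kcal/mol, lies inside the margin; had nothing been added, 1.4 kcal/mol would lie between the two.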